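Which bonds have to be made and broken in `COC(OC)[C:2]1=[CH:3][CH2:4][C:6](=[O:1])[CH2:7]1>>COC(OC)[C:2]([CH:3]=[CH2:4])=[CH2:7].[C-:6]#[O+:1]`, and what barrier does the calculation give for this step? The step drawn here, read from left to right, is a cheletropic loss of carbon monoxide from a cyclic ketone to a diene. C4-C6 and C7-C6 have to break, and no bond forms between atoms that are apart in the reactant. The reactant, `COC(OC)[C:2]1=[CH:3][CH2:4][C:6](=[O:1])[CH2:7]1`, is a five-membered carbocycle with the ring atoms C2, C3, C4, C6 and C7. C6 is the ketone carbon and carries O1 through a double bond. Its two ring neighbours are the methylene carbons C4 and C7. The ring double bond joins C2 and C3, and one methylene carbon stands between C6 and each end of that double bond. C3 bears one hydrogen. C2 bears no hydrogen and carries the substituent, a carbon with one hydrogen and two methoxy groups. That carbon and its two methoxy groups stand outside the bonds that change. The two methylene carbons differ as drawn: C7 is attached to the substituted C2, and C4 is attached to C3 with its hydrogen. With C6 lost from the ring, C4-C3 rises to a double bond, C2-C7 rises to a double bond, and C3-C2 drops to a single bond. C6-O1 rises to a triple bond. The products are `[CH2:4]=[CH:3][C:2](=[CH2:7])C(OC)OC`, an open-chain diene, and `[C-:6]#[O+:1]`, drawn with a formal minus charge on C6 and a formal plus charge on O1. The new double bonds of the diene end at C4 and C7, each now a terminal methylene end, and C2 keeps the substituent. Both barriers are electronic energies in the gas phase, counted from the reactant at its lowest located minimum, on geometries from B3LYP-D3(BJ)/def2-SVP. -3.3 kcal/mol: by so much this step's barrier moves from B3LYP-D3(BJ)/def2-SVP, 53.4 kcal/mol, to B3LYP-D3(BJ)/def2-TZVP, 50.1 kcal/mol. Eight of ten of the 378 steps of its class computed alike show a move between -4.0 kcal/mol and -2.7 kcal/mol, with a median of -3.5 kcal/mol: this step lies inside that span. In eight of ten or more of these steps the class's median, added to the barrier at B3LYP-D3(BJ)/def2-SVP, gave the barrier at B3LYP-D3(BJ)/def2-TZVP to within 0.8 kcal/mol: on a next step of the class computed alike allow for that much. On this step itself 53.4 kcal/mol with the median added gives 49.9 kcal/mol, 0.2 kcal/mol from the 50.1 kcal/mol at B3LYP-D3(BJ)/def2-TZVP: within that allowance.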